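`C/[N:3]=[C:2](\C)[O:4][c:5]1ccccc1C1CC1>>C[N:3]([C:2](C)=[O:4])[c:5]1ccccc1C1CC1`

`CCC(=O)c1cccc[c:5]1[O:4]/[C:2](C)=[N:3]/C>>CCC(=O)c1cccc[c:5]1[N:3](C)[C:2](C)=[O:4]`

The two reactions shown share their class: either one, taken from left to right as drawn, is a Chapman rearrangement.

Same core in both: a benzene ring whose carbon C5 carries a unit built from O4, C2 and N3, with one methyl group on C2 and one on N3. Left-hand side of each reaction: C5 is bonded to O4, O4 to C2 by a single bond, and C2 to N3 by a double bond, so the unit hangs off the ring through oxygen. Right-hand side of each: C5 is bonded to N3, and O4 is a carbonyl oxygen on C2. N3 has three carbon neighbours there: C5, C2 and its methyl carbon. Bond changes, noted once for both: C5-N3 forms and C5-O4 breaks. O4-C2 rises to a double bond, and C2-N3 drops to a single bond.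

Now the one thing that differs. In the cyclopropyl member, the changed group is a ring of three carbons, attached to the benzene ring through one of them. In the propanoyl member, it is a ketone side chain attached through its carbonyl carbon, with an ethyl group on that carbon; this carbonyl is separate from the one that O4 ends up in. On both sides of each reaction, that group stands on the ring carbon next to C5.

The reaction energies compared are electronic ones, for the gas phase; the same structures, those optimised at B3LYP-D3(BJ)/def2-SVP, are used at both levels; reaction energies are ranked with their signs, the more negative being the lower, and not ranked at 1.0 kcal/mol or less apart; for both members the reaction energy is taken between the reactant and the product, each at its lowest located minimum, right-hand side less left-hand side.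

At B3LYP-D3(BJ)/def2-SVP the reaction energy of the cyclopropyl member is -21.4 kcal/mol and that of the propanoyl member -19.5 kcal/mol; the difference comes to 1.9 kcal/mol, and the lower value belongs to the cyclopropyl member.

Taken at ωB97M-V/def2-TZVP, the reaction energy is -20.0 kcal/mol in the cyclopropyl member's case and -18.9 kcal/mol in the propanoyl member's: a difference of 1.1 kcal/mol, and the cyclopropyl member lies lower.

On paper, the propanoyl member's reaction forwards and the cyclopropyl member's backwards add up to an exchange, whose energy is the propanoyl member's reaction energy less the cyclopropyl member's.

The step from B3LYP-D3(BJ)/def2-SVP to ωB97M-V/def2-TZVP changes the reaction energy of the cyclopropyl member by +1.4 kcal/mol and that of the propanoyl member by +0.6 kcal/mol; the difference between the two changes by 0.8 kcal/mol, from +1.9 kcal/mol to +1.1 kcal/mol.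

For 178 pairs from 132 reactions of the class, 0.5 kcal/mol is the median size of a difference's change, 1.3 kcal/mol that of a reaction energy's shift; in eight pairs out of ten the change is 0.9 kcal/mol or less; for the 67 pairs that can be ranked at B3LYP-D3(BJ)/def2-SVP, the ranking at ωB97M-V/def2-TZVP is the same in 48, reversed in none and too close to call in 19; that count includes this pair.

If the pair is a new one of this class, the difference at ωB97M-V/def2-TZVP can be put equal to the one at B3LYP-D3(BJ)/def2-SVP, a rule that is off by 0.9 kcal/mol or less eight times out of ten; the lower member stays the lower in 48 of 67 pairs that can be ranked; one reaction energy alone shifts by 1.3 kcal/mol in the median, at least double the 0.5 kcal/mol of a difference; agreement between the two settings is counted; the accuracy of either level is a separate matter.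

The rule, applied to this pair, misses by 0.8 kcal/mol, within the 0.9 kcal/mol allowed; the cyclopropyl member stays the lower member, at B3LYP-D3(BJ)/def2-SVP and at ωB97M-V/def2-TZVP.

How often such an estimate holds was counted on some computed cases of the class; for further cases it may hold less often.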